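What is the barrier of the step `O=[C:4](O)[NH2:3].N/[N:8]=[CH:7]\O>>N[N:8]([C:4](=O)O)[C@H:7](O)[NH2:3]` in two kinds of calculation, and what do I allow for on a next step of its class?

Start with the bonds. N3-C7 and C4-N8 have to be made, C4-N3 has to be broken, and C7-N8 drops to a single bond. A class means here the same pattern of bonds that form, break or change their order, between the same elements; its members are steps of two public data sets, computed anew.

Now take the two molecules in turn. The one on the left, `[NH2:3][C:4](=O)O`, is carbamic acid. Its carbon C4 carries a carbonyl oxygen, a hydroxyl group and the amino nitrogen N3, and N3 bears two hydrogens. The partner, `N/[N:8]=[CH:7]\O`, is a short open chain built around a carbon-nitrogen double bond between C7 and N8. C7 bears one hydrogen and a hydroxyl group. N8 bears an amino group, and that outer nitrogen keeps its bonds through the whole step.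

Between the two sides, the step is an exchange of partners. C4 and N3 start as neighbours in one molecule, C7 and N8 as neighbours in the other. The single bond C4-N3 is lost, N3 bonds to C7, and C4 bonds to N8, so the old bond adds across the double bond of the partner. At the saddle point the reacting atoms N3, C4, N8 and C7 form a ring of four atoms. Every hydrogen stays on the atom that carried it, and the carbonyl oxygen and both hydroxyl groups stay where they are.

The product `[NH2:3][C@@H:7](O)[N:8](N)[C:4](=O)O` is one open chain. N8 now bears the amino group, C7 and a carboxyl group built on C4, and C7 bears a hydrogen, a hydroxyl group, N8 and the amino group of N3.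

The geometries come from B3LYP-D3(BJ)/def2-SVP; the barriers, electronic energies in the gas phase, count from the separated molecules. -5.3 kcal/mol: by so much this step's barrier moves from B3LYP/def2-SVP, 41.5 kcal/mol, to B3LYP-D3(BJ)/def2-SVP, 36.2 kcal/mol. For that change the class's median is -6.7 kcal/mol over 106 steps computed alike; eight of ten lie between -8.1 kcal/mol and -5.1 kcal/mol; this step lies inside that span. A next step of this class computed alike: its barrier at B3LYP/def2-SVP plus the class's median, give or take 1.6 kcal/mol, is what to expect at B3LYP-D3(BJ)/def2-SVP: it held in eight of ten or more of these steps. This step's own sum, 34.8 kcal/mol, misses its barrier at B3LYP-D3(BJ)/def2-SVP by 1.4 kcal/mol: within the allowance; taken as it is, the barrier at B3LYP/def2-SVP misses that at B3LYP-D3(BJ)/def2-SVP by 5.3 kcal/mol; this step is one of the 106 steps counted.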